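Notes to self, reaction as drawn: `Br[c:5]1c[c:11]([O:1][CH2:4][CH:12]=[CH2:10])[cH:7][cH:3][cH:2]1>>Br[C:5]1=C[C:11](=[O:1])[C@@H:7]([CH2:10][CH:12]=[CH2:4])[CH:3]=[CH:2]1`. Start with what sits where. The reactant `[CH2:10]=[CH:12][CH2:4][O:1][c:11]1[cH:7][cH:3][cH:2][c:5](Br)c1` is a benzene ring with two substituents, an allyloxy group and a bromine. O1 sits on ring carbon C11 and carries the allyl chain: C4 is the methylene end bonded to O1, C12 is the middle carbon and C10 is the terminal carbon of the double bond. C7 is the ring carbon next to C11 and bears a hydrogen. The other neighbour of C11 is an unlabelled ring carbon with a hydrogen on it, and that carbon leads to C5, which holds the bromine. So the bromine stands meta to the oxygen and para to C7. C3 and C2 complete the ring between C7 and C5.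

Now the bonds. The carbon skeleton gains C7-C10 as its new bond, and O1-C4 breaks. One bond forms, one breaks. Along the chain, C12-C10 drops to a single bond and C4-C12 rises to a double bond, so the allyl group survives with its ends swapped: it is attached through C10, and C4 is the terminal carbon of the double bond. At the oxygen, C11-O1 rises to a double bond and C7-C11 drops to a single bond. Further round the ring, C7-C3 drops to a single bond, C3-C2 rises to a double bond and C2-C5 drops to a single bond.

The product `[CH2:4]=[CH:12][CH2:10][C@H:7]1[CH:3]=[CH:2][C:5](Br)=C[C:11]1=[O:1]` is a cyclohexadienone, with a ketone at C11. C7 carries both its hydrogen and the allyl group, and the bromine stays on C5. At the saddle point six of the labelled atoms form a ring in a chair shape: O1, C4, C12, C10, C7 and C11. C7-C3, C3-C2 and C2-C5 lie outside that ring.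

Each number in a solvent rests on single points at the gas-phase geometries, in electronic energy at B3LYP-D3(BJ)/def2-SVP, and is set against the gas phase; the barrier is counted from the minimum at the reactant end of the path; up to 0.5 kcal/mol counts as about the same. For this rearrangement the calculation finds a barrier of 34.1 kcal/mol in the gas phase. Acetonitrile lowers the barrier by 1.9 kcal/mol in the conductor-like model and lowers it by 1.5 kcal/mol in SMD. Toluene lowers the barrier by 1.0 kcal/mol in the conductor-like model and lowers it by 0.7 kcal/mol in SMD. In the conductor-like model the barrier comes out 0.9 kcal/mol lower in acetonitrile than in toluene. Charges are IAO charges. The labelled atoms as drawn are O1, the chain carbons C4, C12 and C10, and the ring carbons C11, C7, C3, C2 and C5, and the bonds that change at them are C7-C10, O1-C4, C11-O1, C4-C12, C7-C11, C12-C10, C7-C3, C3-C2 and C2-C5. The labelled atoms bear 0.20 e more charge, whatever its sign, at the transition state than at the reactant end of the path. Take 100 steps computed alike whose labelled atoms bear over 0.10 e more charge, signs aside, at the transition state: acetonitrile in the conductor-like model lowers the barrier in 64 of them, leaves it about the same in 20 and raises it in 16; this step is among the 64 with the lower barrier; in SMD acetonitrile lowers this step's barrier.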